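`[H]/[N:6]=[C:7]1\CC(N)[C:8](O)([OH:1])[CH:9]1N`

Two bonds have to break, O1-H1 and C8-C9, and one new bond, N6-H1, forms. The whole change is written `[H]/[N:6]=[C:7]1\CC(N)[C:8](O)([OH:1])[CH:9]1N>>NC(C/[C:7]([NH2:6])=[CH:9]\N)[C:8](O)=[O:1]`. The reactant `[H]/[N:6]=[C:7]1\CC(N)[C:8](O)([OH:1])[CH:9]1N` is a carbocycle of five atoms. C7 carries the imine nitrogen N6 outside that cycle. C9, next to C7, carries an amino group. C8, next to C9, carries two hydroxyl groups, one of them O1 with its hydrogen H1. When H1 passes from O1 to N6, O1 is left with only its link to C8, and C8-O1 rises to a double bond. C8 keeps four bonds only if it gives one up, and the one given up is C8-C9, which breaks and opens the carbocycle. C9 then has a free valence toward C7, and C7-C9 rises to a double bond. C7-N6 drops to a single bond, and N6 becomes an amino nitrogen with the former H1 on it. The product `N/[CH:9]=[C:7](/[NH2:6])CC(N)[C:8](=[O:1])O` is an open chain with a carboxylic acid group at C8 and a carbon-carbon double bond that bears an amino group at each end. At the saddle point the reacting atoms H1, O1, C8, C9, C7 and N6 form a ring of six atoms.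

How high is the barrier of this step, and how does the number depend on the level at which the energy is evaluated? The saddle point and the minima on both sides were optimised at B3LYP-D3(BJ)/def2-SVP in the gas phase, and every other level enters as a single point on those structures. As a convention for what comes next, energies are given in electronic energy at B3LYP-D3(BJ)/def2-SVP in the gas phase, unless something else is named, and a barrier is counted from the minimum at the reactant end of the path.

The shifts are taken from the geometry's own level outward. With the dispersion term as the one difference, at B3LYP-D3(BJ)/def2-SVP, in electronic energy, the D3(BJ) dispersion term moves the barrier, counted from the minimum at the reactant end of the path, by 0.9 kcal/mol, which counts as about the same. What does the step to the next level do? The computed answer is that in electronic energy in the gas phase, the change from B3LYP-D3(BJ)/def2-SVP to M06-2X/def2-TZVP//B3LYP-D3(BJ)/def2-SVP raises the barrier, counted from the minimum at the reactant end of the path, by 6.4 kcal/mol. For the remaining level, in electronic energy in the gas phase, the change from B3LYP-D3(BJ)/def2-SVP to ωB97M-V/def2-TZVP//B3LYP-D3(BJ)/def2-SVP raises the barrier, counted from the minimum at the reactant end of the path, by 7.0 kcal/mol.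

The barriers themselves come in the same order: with the saddle point and the minima on both sides kept as optimised at B3LYP-D3(BJ)/def2-SVP, the barrier in electronic energy above the minimum at the reactant end of the path in the gas phase comes to 36.3 kcal/mol at B3LYP-D3(BJ)/def2-SVP, 37.2 kcal/mol at B3LYP/def2-SVP, 42.7 kcal/mol at M06-2X/def2-TZVP and 43.3 kcal/mol at ωB97M-V/def2-TZVP.

What remains is the energy balance between the ring and the open chain. The geometry's own level yields a reaction energy in electronic energy between the minima at the two ends of the path at B3LYP-D3(BJ)/def2-SVP in the gas phase that comes to -7.4 kcal/mol. With the dispersion term left out, the calculation finds a reaction energy in electronic energy between the minima at the two ends of the path at B3LYP/def2-SVP//B3LYP-D3(BJ)/def2-SVP in the gas phase that comes to -8.8 kcal/mol. The next single points return a reaction energy in electronic energy between the minima at the two ends of the path at M06-2X/def2-TZVP//B3LYP-D3(BJ)/def2-SVP in the gas phase that comes to -3.3 kcal/mol. The remaining level has a reaction energy in electronic energy between the minima at the two ends of the path at ωB97M-V/def2-TZVP//B3LYP-D3(BJ)/def2-SVP in the gas phase that comes to -2.2 kcal/mol.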